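I read the two reactants as drawn. One is `O[C:6](O)=[O:8]`: C6 carries two hydroxyl groups and a double bond to O8. The other is `C[C:1](N)=[CH2:9]`: C1 bears a methyl group and an amino group, and C9 is an unsubstituted methylene end. Four reacting atoms, two from each molecule. A four-membered ring closes either way.

Now the fork. In channel 2 the new bonds are C1-C6 and C9-O8, and the product is `C[C:1]1(N)[C:6](O)(O)[O:8][CH2:9]1`. In channel 1 the new bonds are C9-C6 and C1-O8, and the product is `C[C:1]1(N)[O:8][C:6](O)(O)[CH2:9]1`. In both channels C1-C9 drops to a single bond and C6-O8 drops to a single bond. The two channels differ only in which end meets which.

What would one expect from the structures alone? The forecaster reasoned that the amino group pushes electron density onto C9 and that C1 could best carry positive charge. The forecaster judged that C6 would be the electrophilic end of the carbonyl group and O8 the negatively polarised end. To the forecaster, channel 1 should pair these ends well, with the amino group expected to support charge on C1. The forecaster thought that channel 2 would put two like-polarised ends against each other, and it reasoned that the amino group could give no help there. The forecaster argued that the methyl, amino and hydroxyl groups would also come into close contact around the C1-C6 bond. It therefore expected the barrier of channel 1 to be the lower one.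

I take channel 2 to its saddle point. The geometry there shows 1.99 Å for C1-C6 and 1.98 Å for C9-O8 at the transition state of channel 2. Before I speak of progress, a convention: bond orders are Wiberg bond orders in the IAO basis, at B3LYP-D3(BJ)/def2-SVP on the data set's geometries. For channel 2, on average the two forming bonds stand at 39% of their change in bond order at the transition state of channel 2. I note a synchronicity of 0.91 at the transition state of channel 2, and the transition state of channel 2 is early.

Now channel 1. Its saddle point shows 1.61 Å for C9-C6 and 2.37 Å for C1-O8 at the transition state of channel 1. On the two new bonds: at the transition state of channel 1, C9-C6 is further along than C1-O8. For this channel, on average the two forming bonds stand at 49% of their change in bond order at the transition state of channel 1. Here the transition state of channel 1 is central.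

Now I need energies. The convention: what follows is electronic energy at B3LYP-D3/TZVP in the gas phase wherever nothing else is named, with each barrier counted from the separate reactants, each as the data set optimised it on its own. The energies are the RGD1 data set's own, at B3LYP-D3/TZVP; the set assigned each saddle point to its reaction with a trained classifier and reports no path followed from any of them at a DFT level; bond orders and charges are ours, at B3LYP-D3(BJ)/def2-SVP on the data set's geometries.

On which barrier sits where: the blind forecast that channel 1 would have the lower barrier holds: the barrier in electronic energy at B3LYP-D3/TZVP in the gas phase (above the separate reactants, each as the data set optimised it on its own) on channel 1, 20.9 kcal/mol, is lower than that on channel 2, 59.1 kcal/mol. The calculation gives the difference directly: the barrier in electronic energy at B3LYP-D3/TZVP in the gas phase (above the separate reactants, each as the data set optimised it on its own) of channel 2 lies 38.2 kcal/mol above that of channel 1. On the size of the gap: the blind forecast of 9.0 kcal/mol for the gap by which channel 1 would lie below the other, both barriers taken in electronic energy at B3LYP-D3/TZVP in the gas phase (above the separate reactants, each as the data set optimised it on its own), came out 29.2 kcal/mol too small. No winner is named among these channels: the data set holds further channels from this reactant that are not told here.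

What about the product sides? The calculation finds that the reaction energy in electronic energy at B3LYP-D3/TZVP in the gas phase (between the molecules of the two sides, each as the data set optimised it on its own) on channel 1, -0.6 kcal/mol, is lower than that on channel 2, 7.7 kcal/mol.

What sets the two saddle points apart? On how evenly the two new bonds have changed: the synchronicity at the transition state of channel 2, 0.91, is larger than that at the transition state of channel 1, 0.29.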